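`N#Cc1ccc([C:3]2=[CH:11][C@@H:9]3[CH:8]=[CH:6][C@H:10]2[CH2:7][CH2:1]3)cc1`

Start at the bridgehead carbons of the reactant, C9 and C10: each bears one hydrogen and no other group. The para-cyanophenyl group sits on C3, an alkene carbon bonded directly to C10, while C11, its alkene partner, bears one hydrogen and is bonded to C9. C8 and C6 form a second alkene, each with one hydrogen, C8 bonded to C9 and C6 to C10. The saturated bridge is C7 and C1, two methylene groups, with C7 on C10 and C1 on C9. The reaction as drawn is `N#Cc1ccc([C:3]2=[CH:11][C@@H:9]3[CH:8]=[CH:6][C@H:10]2[CH2:7][CH2:1]3)cc1>>N#Cc1ccc(-[c:3]2[cH:11][cH:9][cH:8][cH:6][cH:10]2)cc1.[CH2:7]=[CH2:1]`. As drawn, from left to right, this step is a retro-Diels-Alder loss of an alkene from a bicyclooctadiene to an arene. Two bonds break, C9-C1 and C10-C7, and these are the two links that hold the saturated bridge to the bridgeheads. C7-C1 rises to a double bond, and those two carbons come off as ethylene, each a methylene end. On the ring side, C9-C11, C9-C8, C3-C10 and C10-C6 gain double-bond character, while C11-C3 and C6-C8, drawn double in the reactant, become bonds of an arene. What is new in the product is a benzene ring of six carbons, with C9 and C10 each bearing one hydrogen as ring carbons and the para-cyanophenyl group on C3 making the molecule a biaryl. Electronic energies in the gas phase, barriers from the reactant at its lowest located minimum; both levels on geometries from B3LYP-D3(BJ)/def2-SVP. This step's barrier reads 30.6 kcal/mol at B3LYP/def2-SVP and 29.3 kcal/mol at B3LYP-D3(BJ)/def2-SVP, a move by -1.3 kcal/mol. Eight of ten of the 124 steps of its class computed alike show a move between -1.5 kcal/mol and -0.8 kcal/mol, with a median of -1.1 kcal/mol: this step lies inside that span. What to allow for on a next step of this class computed alike: 0.4 kcal/mol around the barrier at B3LYP/def2-SVP with the class's median added, as in eight of ten or more of these steps. Taken as it is, this step's barrier at B3LYP/def2-SVP misses the one at B3LYP-D3(BJ)/def2-SVP by 1.3 kcal/mol; with the median added the sum reads 29.5 kcal/mol and misses by 0.2 kcal/mol: within the allowance. This step is itself among the 124 steps counted.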